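Let us write the step on the board: `CC[C:3](CCC#N)([CH2:1]C)[S@:4](C)=[O:5]>>CC/[C:3](CCC#N)=[CH:1]\C.C[S:4][OH:5]`. Start at C3, the carbon that carries the sulfur. It has four neighbours: an ethyl group, a chain of two methylene groups ending in a cyano group, C1 and S4. C1 is the methylene carbon of a second ethyl group, with a methyl group on it and H1 among its hydrogens. S4 bears a methyl group and O5, and it is a stereocentre as drawn.

Reading across the arrow, C3-S4 breaks, H1-C1 breaks, H1-O5 forms, S4-O5 drops to a single bond, and C1-C3 rises to a double bond. So H1 travels from carbon to oxygen, the sulfur leaves with it as one small molecule, and the carbon skeleton stays behind as an alkene that keeps the ethyl group and the cyano chain on C3.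

The step drawn here, read from left to right, is a sulfoxide syn elimination.

Two things are open for us. How high is the saddle point between these two ends? And when one of us says "the barrier", which quantity do we have in mind, given that one saddle point carries several numbers?

We need a convention for the first number: unless the sentence names something else, read every energy as electronic energy at ωB97M-V/def2-TZVP on geometries from B3LYP-D3(BJ)/def2-SVP in the gas phase and every barrier as measured from the reactant at its lowest located minimum. On that footing the calculation gives a barrier that comes to 34.5 kcal/mol above the reactant at its lowest located minimum, in electronic energy at ωB97M-V/def2-TZVP//B3LYP-D3(BJ)/def2-SVP in the gas phase.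

Now we walk through the kinds of energy one at a time, with the same saddle point and the same reactant throughout. Zero-point energy is the first thing to bring in, and the step then stands at a barrier that comes to 30.5 kcal/mol above the reactant at its lowest located minimum, in electronic energy with zero-point energy at ωB97M-V/def2-TZVP//B3LYP-D3(BJ)/def2-SVP in the gas phase. Enthalpy is the next stop, where the calculation places a barrier that comes to 30.6 kcal/mol above the reactant at its lowest located minimum, in enthalpy at ωB97M-V/def2-TZVP//B3LYP-D3(BJ)/def2-SVP in the gas phase. Free energy comes after that, and in the harmonic treatment we write down a barrier that comes to 30.4 kcal/mol above the reactant at its lowest located minimum, in free energy (harmonic, 1 atm) at ωB97M-V/def2-TZVP//B3LYP-D3(BJ)/def2-SVP in the gas phase.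

The treatment of low modes after Grimme gives each vibration an entropy between that of a harmonic oscillator and that of a free rotor, closer to the rotor the softer the vibration, and it leaves zero-point energy and enthalpy harmonic. With that treatment in place, the step has a barrier that comes to 30.4 kcal/mol above the reactant at its lowest located minimum, in free energy (low modes after Grimme, 1 atm) at ωB97M-V/def2-TZVP//B3LYP-D3(BJ)/def2-SVP in the gas phase.

The last switch on our list concerns the standard state. For the harmonic treatment we now write a barrier that comes to 30.4 kcal/mol above the reactant at its lowest located minimum, in free energy (harmonic, 1 M) at ωB97M-V/def2-TZVP//B3LYP-D3(BJ)/def2-SVP in the gas phase. For the treatment after Grimme we write a barrier that comes to 30.4 kcal/mol above the reactant at its lowest located minimum, in free energy (low modes after Grimme, 1 M) at ωB97M-V/def2-TZVP//B3LYP-D3(BJ)/def2-SVP in the gas phase.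

That leaves the question of where the step leads. The step has a reaction energy that comes to 6.2 kcal/mol between the minima at the two ends of the path, in electronic energy at ωB97M-V/def2-TZVP//B3LYP-D3(BJ)/def2-SVP in the gas phase. The calculation also returns a reaction energy that comes to -3.1 kcal/mol between the minima at the two ends of the path, in electronic energy at B3LYP-D3(BJ)/def2-SVP in the gas phase.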